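What does a single change of group do to the shift of a dimethylboryl group around a five-membered ring?

The two reactants, `C[B:2](C)[C@H:4]1[CH:8]=[CH:1][CH:5]=[C:7]1c1ccncc1` and `C[B:2](C)[C@H:4]1[CH:8]=[CH:1][CH:5]=[C:7]1C1CC1`, differ in the group on C7: the 4-pyridyl member carries a six-membered ring with one nitrogen there, the cyclopropyl member a three-membered ring of carbon. Everything else is the same in both: the boron B2 sits on C4, and the ring has its double bonds at C8-C1 and C5-C7.

The step runs as `C[B:2](C)[C@H:4]1[CH:8]=[CH:1][CH:5]=[C:7]1c1ccncc1>>C[B:2](C)[C@@H:8]1[CH:4]=[C:7](c2ccncc2)[CH:5]=[CH:1]1`, and the same bonds change in `C[B:2](C)[C@H:4]1[CH:8]=[CH:1][CH:5]=[C:7]1C1CC1>>C[B:2](C)[C@@H:8]1[CH:4]=[C:7](C2CC2)[CH:5]=[CH:1]1`. B2-C8 forms and B2-C4 breaks. C4-C7 and C1-C5 rise to double bonds, while C8-C1 and C5-C7 drop to single bonds. C7 makes and breaks no bond to boron, yet two of the bonds that change order end on it. C7 is bonded to C4, the atom that gives up boron, and C4 stands between C7 and C8, the atom that takes boron up.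

This leaves three questions. What happens to the barrier? How do the two bonds to boron stand at the transition state? Where does each step end?

For the energies, the level is ωB97M-V/def2-TZVP//B3LYP-D3(BJ)/def2-SVP in the gas phase and the energies are given in electronic energy, unless something else is named; a barrier is counted from the reactant at its lowest located minimum. In the calculation, going from the cyclopropyl member to the 4-pyridyl member raises the barrier in electronic energy above the reactant at its lowest located minimum at ωB97M-V/def2-TZVP//B3LYP-D3(BJ)/def2-SVP in the gas phase by 1.2 kcal/mol, from 3.0 kcal/mol to 4.2 kcal/mol.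

The group stands next to C4. The bond to ask about now is B2-C4, and with it B2-C8. B2-C8 at the transition state of the 4-pyridyl member, 1.76 Å, is shorter than B2-C4, 1.82 Å. For the other group, B2-C4 at the transition state of the cyclopropyl member, 1.79 Å, is longer than B2-C8, 1.75 Å.

How far each bond has changed is read from bond orders: the bond orders are of Wiberg's kind, in the IAO basis, at B3LYP-D3(BJ)/def2-SVP. Across the pair, the two members are about the same in the B2-C8 distance, the B2-C4 distance, the share of its change in bond order that B2-C8 has made and the share of its change in bond order that B2-C4 has made, all at the transition state. Along the path, the transition state is central in both members.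

The product of each member carries boron on C8 and its group still on C7. Where does each step end? The reaction energy in electronic energy between the separate, relaxed molecules of the two sides at ωB97M-V/def2-TZVP//B3LYP-D3(BJ)/def2-SVP in the gas phase for the 4-pyridyl member, 1.8 kcal/mol, is higher than that for the cyclopropyl member, 0.7 kcal/mol.

How far does the effect on the barrier hang on the method? The barrier in electronic energy above the reactant at its lowest located minimum at B3LYP-D3(BJ)/def2-SVP in the gas phase for the 4-pyridyl member, 5.3 kcal/mol, is higher than that for the cyclopropyl member, 3.6 kcal/mol.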